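Three bonds have to be made or broken in `CC(C)[S@@:9](=[O:3])[S:1][CH2:4]c1cccc(F)c1>>CC(C)[S:9][OH:3].Fc1cccc([CH:4]=[S:1])c1`: H4-O3, H4-C4 and S1-S9. The step drawn here, read from left to right, is a syn elimination of a thiosulfinate over five centres, giving a thiocarbonyl compound and a sulfenic acid. The reactant `CC(C)[S@@:9](=[O:3])[S:1][CH2:4]c1cccc(F)c1` has a chain of two sulfur atoms. S9 is a stereocentre as drawn and bears the isopropyl group, O3 by a double bond, and S1. S1 links S9 to C4, a methylene carbon that bears H4, a second hydrogen and a benzene ring with fluorine meta to the point of attachment. H4-O3 is the new bond, H4-C4 breaks and S1-S9 breaks, which parts the reactant into two molecules. At the saddle point the reacting atoms O3, S9, S1, C4 and H4 form a ring of five atoms. C4-S1 rises to a double bond and S9-O3 drops to a single bond. In the sulfenic acid `CC(C)[S:9][OH:3]`, O3 now bears the former H4, and S9 carries O3 and the isopropyl group. In the thiocarbonyl compound `Fc1cccc([CH:4]=[S:1])c1`, C4 bears one hydrogen and the fluorinated ring, and S1 is a terminal sulfur. Geometries from B3LYP-D3(BJ)/def2-SVP; on them electronic energies in the gas phase, barriers from the reactant at its lowest located minimum. From M06-2X/def2-TZVP to ωB97M-V/def2-TZVP this step's barrier goes from 23.9 kcal/mol to 26.3 kcal/mol: by +2.4 kcal/mol. Computed alike, 96 steps of its class show a median move of +2.1 kcal/mol; eight of ten moves range from +1.8 kcal/mol to +2.2 kcal/mol: this step lies over the upper end of that span. For a next step computed alike expect the barrier at ωB97M-V/def2-TZVP within 0.3 kcal/mol of its barrier at M06-2X/def2-TZVP plus the class's median: for eight of ten or more of the counted steps the allowance was enough. The bare distance between this step's two barriers is 2.4 kcal/mol; the sum with the median, 26.0 kcal/mol, is 0.3 kcal/mol off, within the allowance; that allowance is the span's longer side from the median: a step can lie beyond the end nearer the median and within the allowance. This step is not among the 96 steps counted.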